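`c1ccc(-[c:4]2o[cH:8][cH:7][cH:5]2)cc1.FC(F)[CH:3]=[O:9]`

What sits on the reacting atoms? In the five-membered ring of the first molecule, C4 bears the phenyl group and C8 bears a hydrogen, and the ring oxygen joins the two. In the second molecule, C3 bears the difluoromethyl group and a hydrogen and is double-bonded to O9. The step as drawn is `c1ccc(-[c:4]2o[cH:8][cH:7][cH:5]2)cc1.FC(F)[CH:3]=[O:9]>>FC(F)[C@H:3]1[C@:4]2(c3ccccc3)O[C@@H:8]([CH:7]=[CH:5]2)[O:9]1`.

The step drawn here, read from left to right, is a hetero-Diels-Alder reaction of a diene with a heterodienophile.

Which bonds must change? The two new bonds are C4-C3 and C8-O9. C3-O9, C4-C5 and C7-C8 drop to single bonds, and C5-C7 rises to a double bond. At the transition state the reacting atoms form a ring of six atoms, endo with the difluoromethyl group as reference.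

How high should the climb be? The forecaster reasoned that the two fluorines would make C3 strongly electrophilic. It argued that the phenyl group would raise the nucleophilicity of the ring. The climb would still have to pay for disturbing the ring's aromatic character and for the geometry change at the carbonyl. The forecaster concluded that the polarity match would keep that cost in check.

And the energy balance? The forecaster assumed that the new bonds would be offset by the lost aromatic stabilization and by the tension of the bridged frame. It judged the new carbon-oxygen bond to be reasonably strong. The lost conjugation of the phenyl group was thought to cost a little. It expected the products to lie beneath the reactants on balance.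

For the numbers that follow, unless the sentence names something else, read every energy as electronic energy at ωB97M-V/def2-TZVP on geometries from B3LYP-D3(BJ)/def2-SVP in the gas phase and every barrier as measured from the separated molecules.

What does the saddle point cost? The calculation gives a barrier of 18.6 kcal/mol at ωB97M-V/def2-TZVP//B3LYP-D3(BJ)/def2-SVP in the gas phase, in electronic energy, above the separated molecules. The blind forecast of 23.0 kcal/mol for the barrier in electronic energy above the separated molecules at ωB97M-V/def2-TZVP//B3LYP-D3(BJ)/def2-SVP in the gas phase proved 4.4 kcal/mol too high.

Which kind of energy is meant? Adding the zero-point term brings a barrier of 20.2 kcal/mol at ωB97M-V/def2-TZVP//B3LYP-D3(BJ)/def2-SVP in the gas phase, in electronic energy with zero-point energy, above the separated molecules. Going from electronic energy to enthalpy at B3LYP-D3(BJ)/def2-SVP in the gas phase moves the barrier, counted from the separated molecules, by 0.8 kcal/mol: the two values count as about the same. The enthalpy entry stands at a barrier of 19.4 kcal/mol at ωB97M-V/def2-TZVP//B3LYP-D3(BJ)/def2-SVP in the gas phase, in enthalpy, above the separated molecules. Going from electronic energy to free energy (harmonic, 1 atm) at B3LYP-D3(BJ)/def2-SVP in the gas phase raises the barrier, counted from the separated molecules, by 15.7 kcal/mol. The climb then comes out as a barrier of 34.3 kcal/mol at ωB97M-V/def2-TZVP//B3LYP-D3(BJ)/def2-SVP in the gas phase, in free energy (harmonic, 1 atm), above the separated molecules. A second treatment of the low modes brings a barrier of 34.7 kcal/mol at ωB97M-V/def2-TZVP//B3LYP-D3(BJ)/def2-SVP in the gas phase, in free energy (low modes after Grimme, 1 atm), above the separated molecules.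

The standard state of a free energy for dissolved molecules is the fixed concentration at which each species is taken to stand. On that footing the climb comes out as a barrier of 32.4 kcal/mol at ωB97M-V/def2-TZVP//B3LYP-D3(BJ)/def2-SVP in the gas phase, in free energy (harmonic, 1 M), above the separated molecules. The second low-mode treatment brings a barrier of 32.8 kcal/mol at ωB97M-V/def2-TZVP//B3LYP-D3(BJ)/def2-SVP in the gas phase, in free energy (low modes after Grimme, 1 M), above the separated molecules.

From where does the count begin? The two partners also form a complex, the minimum at the reactant end of the path. With that zero the calculation finds a barrier of 24.3 kcal/mol at ωB97M-V/def2-TZVP//B3LYP-D3(BJ)/def2-SVP in the gas phase, in electronic energy, above the complex of the two partners. The free-energy counterpart is a barrier of 28.1 kcal/mol at ωB97M-V/def2-TZVP//B3LYP-D3(BJ)/def2-SVP in the gas phase, in free energy (harmonic, 1 atm), above the complex of the two partners. How far apart do the two zeros lie on the geometry level? Counted from the complex of the two partners the barrier in electronic energy at B3LYP-D3(BJ)/def2-SVP in the gas phase is 8.1 kcal/mol higher than counted from the separated molecules. The depth of the complex is no sharp number here: in a double-zeta basis close partners borrow each other's basis functions, and that lowers both the complex and the transition state by a few kcal/mol against the separated molecules.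

Where does the step lead? Its balance comes to a -1.7 kcal/mol reaction energy at ωB97M-V/def2-TZVP//B3LYP-D3(BJ)/def2-SVP in the gas phase, in electronic energy, between the separate, relaxed molecules of the two sides. The blind forecast of -7.0 kcal/mol for the reaction energy in electronic energy between the separate, relaxed molecules of the two sides at ωB97M-V/def2-TZVP//B3LYP-D3(BJ)/def2-SVP in the gas phase proved 5.3 kcal/mol too low. Next comes a 4.0 kcal/mol reaction energy at ωB97M-V/def2-TZVP//B3LYP-D3(BJ)/def2-SVP in the gas phase, in electronic energy, between the minima at the two ends of the path. Then comes an 11.2 kcal/mol reaction energy at B3LYP-D3(BJ)/def2-SVP in the gas phase, in electronic energy, between the minima at the two ends of the path.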